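The ring of reacting atoms at the saddle point of `[CH2:9]=[S+:2][O-:5].CCC(=O)/[CH:8]=[CH:4]\C>>CCC(=O)[C@H:8]1[CH2:9][S:2][O:5][C@H:4]1C` has five members, C9, S2, O5, C4 and C8, and the transition state is exo, with the ketone carbonyl group s-cis to the reacting C8-C4 double bond. Three of these atoms come from `[CH2:9]=[S+:2][O-:5]`. In this partner C9 is a methylene end, doubly bonded to S2; S2 bears a formal positive charge, and O5, singly bonded to S2, bears a formal negative charge. The other two atoms come from `C/[CH:4]=[CH:8]\C(=O)CC`, in which C8 and C4 are joined by a carbon-carbon double bond. C8 carries a carbonyl group, which in turn carries an ethyl group, and C4 carries a methyl group. Each of these two alkene carbons also has one hydrogen, and as drawn the carbonyl group and the methyl group stand cis across the double bond.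

Reading the labels round the ring gives the connections. The two ends of the three-atom unit are C9 and O5, and the two ends of the alkene are C8 and C4. The methylene end meets the carbon next to the carbonyl group, so C9-C8 forms. The oxygen meets the carbon that bears the methyl group, so O5-C4 forms in the same step. C9-S2 drops to a single bond, and so does C8-C4. The product `CCC(=O)[C@H:8]1[CH2:9][S:2][O:5][C@H:4]1C` is a saturated ring of three carbons, one sulfur and one oxygen, with sulfur and oxygen adjacent, and it bears no formal charges. The carbonyl group is drawn unchanged outside this ring on C8, the methyl group stays on C4, and both of these ring carbons are stereocentres as drawn.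

Energies are electronic, at B3LYP-D3(BJ)/def2-SVP; the barrier is counted from the complex of the two partners; each number in a solvent rests on single points at the gas-phase geometries and is set against the gas phase; 0.5 kcal/mol or less counts as about the same. The calculation gives a barrier of 15.0 kcal/mol in the gas phase. With the conductor-like model, acetonitrile lowers the barrier by 0.6 kcal/mol; toluene lowers it by 0.2 kcal/mol: the second counts as about the same as in the gas phase. With SMD, acetonitrile lowers the barrier by 1.4 kcal/mol; toluene lowers it by 0.9 kcal/mol. Between the conductor-like model and SMD the barrier differs most for acetonitrile: by 0.8 kcal/mol, SMD's being the lower. Charges are IAO charges. The labelled atoms are C9, S2 and O5 of the three-atom unit and C8 and C4 of the alkene; at them C9-C8 and O5-C4 form, C9-S2 and C8-C4 drop to single bonds, and S2-O5 is drawn as a single bond on both sides. The labelled atoms bear 0.46 e less charge, whatever its sign, at the transition state than at the reactant end of the path. Of every 100 steps computed alike whose labelled atoms bear over 0.10 e less charge, signs aside, at the transition state, acetonitrile in the conductor-like model lowers the barrier in 30, leaves it about the same in 35 and raises it in 35: this step is one of the 30 with the lower barrier; in SMD acetonitrile lowers this step's barrier. A basis as small as def2-SVP describes oxidised sulfur poorly. With the geometries unchanged, a better level, ωB97M-V/def2-TZVP, gives this step a gas-phase barrier of 22.2 kcal/mol.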